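How much energy does this step ask for? Here it is as drawn: `c1(=O)oc2c(cccc2)c2c(OC[CH:3]=[CH2:8])[c:5]n3c(nc4c3cccc4)c21>>c12c3c(oc(=O)c2c2nc4ccccc4n2[c:5]2c1OC[CH:3][CH2:8]2)cccc3`

This is a six-membered ring closure by an aryl radical onto an allyl group.

Read the left side carefully. C5 is a ring carbon with no hydrogen on it, and that is the radical centre. One neighbour of C5 is a ring nitrogen; the other is the ring carbon carrying the oxygen of the allyl group. That oxygen is bonded to a methylene group, and the methylene group to C3. C3 is double-bonded to the terminal carbon C8.

Now the right side. C8-C5 forms, and it is the one new bond in the step. C8-C3 becomes a single bond. In the product C3 carries one hydrogen and is the radical centre.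

Two things are open about the geometry. How far apart are C5 and C8 in the transition state? And has the alkene bond C8-C3 begun to stretch there?

The optimised structure shows C8-C5 at 2.38 Å at the saddle point, beside a C8-C5 separation of 1.50 Å at the product end of the path. The second bond comes out with C8-C3 of length 1.32 Å at the path's start, C8-C3 measuring 1.34 Å in the transition state and C8-C3 measuring 1.48 Å at the path's end.

That leaves the energy question from the top.

The neural network potential OrbMol v2 supplied both energies and geometries. For what comes next, counting starts at the minimum at the start of the path, in gas-phase electronic energy.

This step has a barrier of 2.6 kcal/mol. And where does the step finish? The ring closure comes with a reaction energy that comes to -41.9 kcal/mol from one end of the path to the other. The path was followed from a single initial conformer. The potential approximates ωB97M-V with def2-TZVPD.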